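Question: how high is the barrier of the step `CCO[C:3]([CH-:1][N+:2]#[C:10]C)=[C:8](C)[CH3:4]>>CCO/[C:3](=[CH:1]/[N:2]=[CH:10]/C)[C:8](C)=[CH2:4]` at the level of its geometry, and what do four other levels give on those structures?

On the left, C10 carries a methyl group and is triply bonded to N2, which bears the formal positive charge. N2 is joined to C1, a carbon with one hydrogen and the formal negative charge. C1 is bonded to C3, which carries the ethoxy group and is doubly bonded to C8. C8 carries two methyl groups: C4 is the carbon of one of them, and H4 is one of its hydrogens. On the right, the former H4 stands on C10, N2 is doubly bonded to C10, and C4 is the methylene end of a double bond to C8. One bond forms, H4-C10, and one breaks, H4-C4. In the same step, C4-C8 rises to a double bond, C3-C1 rises to a double bond, and C8-C3 drops to a single bond.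

The step drawn here, read from left to right, is a [1,6] shift of hydrogen from a methyl group, cis to the dipole on the far carbon of the vinyl group, to the nitrile carbon of a C-vinyl nitrile ylide, giving a 2-azatriene.

The saddle point and the minima on both sides were optimised at B3LYP-D3(BJ)/def2-SVP, and every other level named here is a single point on those geometries. What does each change of level do to the barrier of this one saddle point? How high is the barrier at each level? And where does the product lie against the reactant?

For all that comes, energies are given in electronic energy at B3LYP-D3(BJ)/def2-SVP in the gas phase and a barrier is counted from the reactant at its lowest located minimum, unless something else is named.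

Take the shifts one level at a time. To begin with, with B3LYP-D3(BJ)/def2-SVP as the reference, B3LYP/6-31G(d)//B3LYP-D3(BJ)/def2-SVP gives a barrier, counted from the reactant at its lowest located minimum, that is 1.4 kcal/mol higher, in electronic energy in the gas phase. Next in line, with B3LYP-D3(BJ)/def2-SVP as the reference, PBE0-D3(BJ)/def2-TZVP//B3LYP-D3(BJ)/def2-SVP moves the barrier, counted from the reactant at its lowest located minimum, by no more than 0.1 kcal/mol, in electronic energy in the gas phase: the two values count as about the same. Then, with B3LYP-D3(BJ)/def2-SVP as the reference, ωB97X-D/def2-SVP//B3LYP-D3(BJ)/def2-SVP gives a barrier, counted from the reactant at its lowest located minimum, that is 1.1 kcal/mol higher, in electronic energy in the gas phase. That leaves a single level, and with B3LYP-D3(BJ)/def2-SVP as the reference, M06-2X/6-311+G(d,p)//B3LYP-D3(BJ)/def2-SVP gives a barrier, counted from the reactant at its lowest located minimum, that is 4.3 kcal/mol higher, in electronic energy in the gas phase.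

Now the barriers themselves, in the same order of levels, with the reference at the head. H4, on its way from C4 to C10, faces a 14.2 kcal/mol barrier in electronic energy above the reactant at its lowest located minimum at B3LYP-D3(BJ)/def2-SVP in the gas phase. The single points open with a 15.6 kcal/mol barrier in electronic energy above the reactant at its lowest located minimum at B3LYP/6-31G(d)//B3LYP-D3(BJ)/def2-SVP in the gas phase. Then comes a 14.1 kcal/mol barrier in electronic energy above the reactant at its lowest located minimum at PBE0-D3(BJ)/def2-TZVP//B3LYP-D3(BJ)/def2-SVP in the gas phase. After that stands a 15.3 kcal/mol barrier in electronic energy above the reactant at its lowest located minimum at ωB97X-D/def2-SVP//B3LYP-D3(BJ)/def2-SVP in the gas phase. The series closes with an 18.5 kcal/mol barrier in electronic energy above the reactant at its lowest located minimum at M06-2X/6-311+G(d,p)//B3LYP-D3(BJ)/def2-SVP in the gas phase.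

The reaction energies run through the levels in that order too. The reference has a reaction energy of -23.9 kcal/mol in electronic energy between the reactant and the product, each at its lowest located minimum at B3LYP-D3(BJ)/def2-SVP in the gas phase. The single points open with a reaction energy of -25.0 kcal/mol in electronic energy between the reactant and the product, each at its lowest located minimum at B3LYP/6-31G(d)//B3LYP-D3(BJ)/def2-SVP in the gas phase. Then comes a reaction energy of -24.1 kcal/mol in electronic energy between the reactant and the product, each at its lowest located minimum at PBE0-D3(BJ)/def2-TZVP//B3LYP-D3(BJ)/def2-SVP in the gas phase. After that stands a reaction energy of -25.1 kcal/mol in electronic energy between the reactant and the product, each at its lowest located minimum at ωB97X-D/def2-SVP//B3LYP-D3(BJ)/def2-SVP in the gas phase. The series closes with a reaction energy of -26.0 kcal/mol in electronic energy between the reactant and the product, each at its lowest located minimum at M06-2X/6-311+G(d,p)//B3LYP-D3(BJ)/def2-SVP in the gas phase.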